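Student: How high is the barrier of this step, and how far does the number differ from one level of theory to the next?

Tutor: The bonds to watch are those in `CO[C@H:6]1[C:7](=O)[CH:1]=[C:8]1c1ccc(C(C)=O)cc1>>CO/[CH:6]=[C:8](/c1ccc(C(C)=O)cc1)[CH:1]=[C:7]=O`. C7-C6 breaks, and no new bond forms. C7-C1 rises to a double bond, C8-C6 rises to a double bond, and C1-C8 drops to a single bond. Now read the reactant atom by atom. C6 carries the methoxy group and a hydrogen, C7 carries the ring's carbonyl oxygen, C1 carries a hydrogen, and C8 carries the benzene ring with its acetyl group. These four carbons make up a four-membered ring. In the product they form an open chain running C6, C8, C1, C7, and C7 keeps its oxygen. The step drawn here, read from left to right, is an electrocyclic ring opening of a cyclobutenone to a vinylketene.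

The saddle point and the minima on both sides were optimised at B3LYP-D3(BJ)/def2-SVP, and every other level here is a single point on those structures. Two questions are open. How high does the saddle point stand above the ring, and where does the open chain lie relative to it? To begin with, energies are given in electronic energy at B3LYP-D3(BJ)/def2-SVP in the gas phase, unless something else is named, and a barrier is counted from the reactant at its lowest located minimum. The step needs a 33.0 kcal/mol barrier in electronic energy above the reactant at its lowest located minimum at B3LYP-D3(BJ)/def2-SVP in the gas phase. For the two sides, the calculation has a reaction energy in electronic energy between the separate, relaxed molecules of the two sides at B3LYP-D3(BJ)/def2-SVP in the gas phase that comes to -4.6 kcal/mol.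

What does each other level give? Take the basis set first, while the functional stays. The step now carries a 31.8 kcal/mol barrier in electronic energy above the reactant at its lowest located minimum at B3LYP-D3(BJ)/def2-TZVP//B3LYP-D3(BJ)/def2-SVP in the gas phase, beside a reaction energy in electronic energy between the separate, relaxed molecules of the two sides at B3LYP-D3(BJ)/def2-TZVP//B3LYP-D3(BJ)/def2-SVP in the gas phase that comes to -5.8 kcal/mol. In electronic energy in the gas phase, the change from B3LYP-D3(BJ)/def2-SVP to B3LYP-D3(BJ)/def2-TZVP//B3LYP-D3(BJ)/def2-SVP lowers the barrier, counted from the reactant at its lowest located minimum, by 1.2 kcal/mol.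

Next the functional changes and that basis set stays. The step now carries a 34.4 kcal/mol barrier in electronic energy above the reactant at its lowest located minimum at PBE0-D3(BJ)/def2-TZVP//B3LYP-D3(BJ)/def2-SVP in the gas phase, beside a reaction energy in electronic energy between the separate, relaxed molecules of the two sides at PBE0-D3(BJ)/def2-TZVP//B3LYP-D3(BJ)/def2-SVP in the gas phase that comes to -1.3 kcal/mol. In electronic energy in the gas phase, the change from B3LYP-D3(BJ)/def2-SVP to PBE0-D3(BJ)/def2-TZVP//B3LYP-D3(BJ)/def2-SVP raises the barrier, counted from the reactant at its lowest located minimum, by 1.4 kcal/mol.

One further functional on that same basis set comes after it. The calculation finds a 37.4 kcal/mol barrier in electronic energy above the reactant at its lowest located minimum at ωB97X-D/def2-TZVP//B3LYP-D3(BJ)/def2-SVP in the gas phase, beside a reaction energy in electronic energy between the separate, relaxed molecules of the two sides at ωB97X-D/def2-TZVP//B3LYP-D3(BJ)/def2-SVP in the gas phase that comes to -1.3 kcal/mol. In electronic energy in the gas phase, the change from B3LYP-D3(BJ)/def2-SVP to ωB97X-D/def2-TZVP//B3LYP-D3(BJ)/def2-SVP raises the barrier, counted from the reactant at its lowest located minimum, by 4.4 kcal/mol.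

The last level differs in functional and in basis set alike. Here the step carries a 36.4 kcal/mol barrier in electronic energy above the reactant at its lowest located minimum at M06-2X/6-311+G(d,p)//B3LYP-D3(BJ)/def2-SVP in the gas phase, beside a reaction energy in electronic energy between the separate, relaxed molecules of the two sides at M06-2X/6-311+G(d,p)//B3LYP-D3(BJ)/def2-SVP in the gas phase that comes to -3.1 kcal/mol. In electronic energy in the gas phase, the change from B3LYP-D3(BJ)/def2-SVP to M06-2X/6-311+G(d,p)//B3LYP-D3(BJ)/def2-SVP raises the barrier, counted from the reactant at its lowest located minimum, by 3.4 kcal/mol.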